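Begin with what sits around the reacting atoms in the reactant `O[C@H:2]1[CH:9]=[CH:10][CH:6]=[N+:4]1[CH2-:5]`. It is a five-membered ring holding one nitrogen, N4, drawn with a positive charge. Outside the ring, N4 carries the methylene carbon C5, drawn with a negative charge. On the ring side N4 is bonded to C2, a tetrahedral carbon that bears a hydroxyl group and the hydrogen H2. The remaining ring atoms are C9, C10 and C6, with a double bond drawn between C9 and C10 and another between C6 and N4.

The product `O[c:2]1[cH:9][cH:10][cH:6][n:4]1[CH3:5]` is a neutral ring with a methyl group on N4 and the hydroxyl group on C2. Setting the two drawings side by side, one hydrogen changes place. C2-H2 breaks. C5-H2 forms. C2 and C5 both hang on N4, so the reacting atoms C2, H2, C5 and N4 make a ring of four atoms at the transition state.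

What would one guess from the drawings alone? The forecaster pictured C5 as a base that would take H2 as a proton. The forecaster reasoned that the positive nitrogen next to C2 would make H2 acidic, and that the hydroxyl group and the ring double bonds should help the hydrogen to leave. Against this the forecaster argued that the angle at H2 would have to be acute and that the overlap should be poor. It reasoned that these two sides would balance at a barrier neither small nor prohibitive. The forecaster thought the product should be much the more stable side. From this it expected a breaking bond only partly stretched and a forming bond still long. The forecaster also expected the breaking bond to be further along in bond order than the forming one.

Now the geometry of the saddle point. For reference, the calculation gives C2-H2 measuring 1.09 Å in the reactant as the data set optimised it, and C5-H2 measuring 1.09 Å in the product as the data set optimised it. At the saddle point, C2-H2 at the transition state, 1.33 Å, is shorter than C5-H2, 1.60 Å. On the breaking bond: the blind forecast of 1.33 Å for C2-H2 at the transition state is exactly the calculated value and counts as a hit. On the forming bond: the forecast of 1.45 Å for C5-H2 is 0.15 Å shorter than the calculated value and counts as a hit.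

How far has each bond changed? A word on terms: by bond order is meant the Wiberg bond order in the IAO basis, by charge the IAO charge, at B3LYP-D3(BJ)/def2-SVP on the data set's geometries. The calculation gives C2-H2 with a bond order of 0.53 at the transition state and C5-H2 with a bond order of 0.38. In shares of the whole change, C2-H2 stands at 43% of its change in bond order, and C5-H2 stands at 39% of its change in bond order. On the two changing bonds: the blind forecast that C2-H2 would be further along than C5-H2 at the transition state does not hold: C2-H2 and C5-H2 are about equally far along at the transition state. On where the saddle point stands between the two sides: this is a central transition state.

Does H2 look like a proton at the saddle point? The calculation puts 0.16 e on H2 in the reactant as the data set optimised it and 0.16 e on H2 at the transition state. For the carbon that receives it, the calculation gives -0.30 e on C5 in the reactant as the data set optimised it and -0.38 e on C5 at the transition state.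

What of the ring bonds? At the saddle point the calculation gives C9-C2 with a bond order of 1.18, C10-C9 with a bond order of 1.56 and C6-C10 with a bond order of 1.30.

The last question is the cost. On conventions: energies are given in electronic energy at ωB97X-D3/def2-TZVP in the gas phase, unless something else is named, and a barrier is counted from the reactant as the data set optimised it. The data set of Grambow, Pattanaik and Green reports no path followed down from this saddle point; it checked that the motion of the imaginary mode fits the bonds that change; the energies at ωB97X-D3/def2-TZVP are the set's, and the bond orders, the charges and any energy named at B3LYP-D3(BJ)/def2-SVP are ours, on the set's geometries. The data set lists this step in the opposite direction: the side told here as the reactant is the one that it lists as the product, and the barrier told here is counted from the data set's own energies of the saddle point and of that side. For the hydrogen shift the calculation gives a barrier of 59.2 kcal/mol in electronic energy at ωB97X-D3/def2-TZVP in the gas phase (above the reactant as the data set optimised it). On the height of the barrier: the blind forecast of 27.0 kcal/mol for the barrier in electronic energy at ωB97X-D3/def2-TZVP in the gas phase (above the reactant as the data set optimised it) lies 32.2 kcal/mol under the calculated value. Comparing the two sides, the calculation gives a reaction energy of -49.4 kcal/mol in electronic energy at ωB97X-D3/def2-TZVP in the gas phase (between the two sides as the data set optimised them). For the way back the calculation gives a reverse barrier of 108.6 kcal/mol in electronic energy at ωB97X-D3/def2-TZVP in the gas phase (above the product as the data set optimised it).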